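`C[N+:9](=[CH2:4])[N-:5]C(=O)C(F)(F)F.C/[CH:3]=[CH:7]\OC(F)(F)F`

C4-C3 and N5-C7 are the two bonds to be made in this reaction: `C[N+:9](=[CH2:4])[N-:5]C(=O)C(F)(F)F.C/[CH:3]=[CH:7]\OC(F)(F)F>>C[N:9]1[CH2:4][C@@H:3](C)[C@@H:7](OC(F)(F)F)[N:5]1C(=O)C(F)(F)F`.

The step drawn here, read from left to right, is a 1,3-dipolar cycloaddition of an azomethine imine to an alkene.

What is the first molecule? `[CH2:4]=[N+:9](C)[N-:5]C(=O)C(F)(F)F` is the azomethine imine. Its nitrogen N9 bears a methyl group and the positive formal charge, and it stands between two neighbours: the methylene carbon C4, joined to it by a double bond, and the second nitrogen N5, joined to it by a single bond. N5 carries the negative formal charge and a trifluoroacetyl group.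

What is the second molecule? `C/[CH:3]=[CH:7]\OC(F)(F)F` is the alkene, with C3-C7 as its double bond. C3 bears a methyl group and one hydrogen. C7 bears a trifluoromethoxy group, attached through its oxygen, and one hydrogen. As drawn, the methyl and trifluoromethoxy groups stand cis across the double bond.

Which end meets which? The methylene carbon C4 forms its new bond to C3, the alkene carbon with the methyl group. N5 forms its new bond to C7, the alkene carbon with the oxygen substituent. In the same step, C4-N9 drops to a single bond and C3-C7 drops to a single bond.

What is new in the product? `C[C@@H:3]1[CH2:4][N:9](C)[N:5](C(=O)C(F)(F)F)[C@@H:7]1OC(F)(F)F` has a five-membered ring of N9, C4, C3, C7 and N5, carries neither formal charge, and has stereocentres at C3 and C7.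

In the steps of this class two molecules meet at the saddle point; either barrier is a height above the separated molecules; energies, harmonic frequencies and geometries are from B3LYP-D3(BJ)/def2-SVP, gas phase. The transition state computed for this step is the endo one.

Zero-point energy is what a molecule's vibrations keep at absolute zero; a barrier takes in its change from starting point to saddle point.

+1.2 kcal/mol: that is the correction of this step, whose barrier is 8.3 kcal/mol in electronic energy and 9.5 kcal/mol with zero-point energy.

In the 339 steps counted for this class the median correction is +1.6 kcal/mol, four in five from +1.2 kcal/mol to +1.8 kcal/mol; this step's correction lies at the lower end of that range.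

Expect a further step's barrier with zero-point energy to be its electronic barrier plus 1.6 kcal/mol, with a margin of 0.4 kcal/mol, as in at least four of five counted steps of the class.

Applied here the rule yields 9.9 kcal/mol, the calculation 9.5 kcal/mol; that leaves 0.4 kcal/mol, which is inside the margin. With the geometries unchanged, a better level, ωB97M-V/def2-TZVP, gives this step an electronic barrier of 15.6 kcal/mol.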